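I begin with a pyrrole and a quinoline joined by a single bond. This is compound P, `C[S@@+]([O-])c1ccc(-c2[nH][c:5](-[c:2]3ccc(F)cc3)[c:6](-[c:9]3[cH:3]cnc4ccc[cH:4][c:7]43)[cH:8]2)cc1`. The bond C9-C6 runs from the quinoline carbon across from the ring nitrogen to a pyrrole carbon. The step, each time, is a biaryl-type turn through the plane. I will follow that turn through each drawing. OrbMol v2 (a neural network potential) gave both geometries and energies. I look at the neighbours first. Next to the axis of compound P, C3 bears a hydrogen, C7 belongs to a fused ring, C8 bears a hydrogen and C5 bears an aryl ring. The aryl ring on C5 carries fluorine at its far end. A methylsulfinylphenyl ring sits on the pyrrole carbon between the nitrogen and C8.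

Next I take a pyrimidine ring with a carbonyl and a thiocarbonyl on it. A pair of indoles sits on its adjacent carbons, each with a methyl on its nitrogen. This is compound Q, `Cn1c[c:11](-[c:14]2c(=O)[nH]c(=S)[nH:16][c:17]2-[c:12]2[c:13]3ccccc3n(C)[cH:15]2)[c:18]2ccccc12`. The bond C17-C12 joins the pyrimidine to the indole that holds C13 and C15. Next to the axis of compound Q, N16 bears a hydrogen, C14 bears an aryl ring, C15 bears a hydrogen and C13 belongs to a fused ring. That aryl ring on C14 is the other indole, attached at C11.

Then I reach a thiophene joined to a naphthalene. This is compound R, `COc1c[c:25](-[c:22]2cs[cH:21][c:24]2-[c:20]2[c:19]3ccccc3cc[cH:26]2)cc(OC)c1OC`. The bond C24-C20 leaves the thiophene at a carbon beside C21, which is bonded to sulfur. Around C24-C20 of compound R, C22 bears an aryl ring, C21 bears a hydrogen, C19 belongs to a fused ring and C26 bears a hydrogen. The aryl ring on C22 carries three methoxy groups.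

How do the barriers rank? I walk each molecule through its top. In the flat form of compound P C7 lines up with C8, and C3 with C5. At the top the angle between the two ring planes of compound P comes to 2°; it is about 55° at the outset and about 55° at the finish. Where C7 of compound P passes C8, H4···H8 closes to 1.71 Å at the top. The group joined through C5-C2 of compound P turns as well. In the flat form of compound Q C14 lines up with C15, and N16 with C13. The twist of one ring against the other of compound Q goes from about 40° at the outset to 2° at the top and to about 35° at the finish. Where C14 of compound Q passes C15, the nearest approach is C18···H15 at 2.39 Å. The group joined through C14-C11 of compound Q turns as well. At the top C22 of compound R faces C26 and C21 faces C19. At the top the twist of one ring against the other of compound R comes to 6°; it is about 75° at the outset and about 80° at the finish. On the edge where C22 of compound R faces C26, the closest contact at the top is C25···H26 at 2.17 Å. C25-C22 of compound R turns as well on the way. In all of them the fused ring goes past an atom with a hydrogen on it, and the aryl ring goes past a carbon with a hydrogen on it.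

Now I turn to the energies. Gas-phase electronic energy is meant, counted from the starting form. I find a saddle point 10.6 kcal/mol above the start for compound P. A single starting conformer stands behind each barrier. The end of compound P lies at 0.4 kcal/mol against the start, which counts as level. Next I read a barrier of 4.9 kcal/mol for compound Q. The end of compound Q lies 2.3 kcal/mol above the start. Last I read a 15.6 kcal/mol barrier for compound R. End minus start of compound R comes to 0.0 kcal/mol, and the two count as level. One saddle point was found in each molecule, and others may exist. I line the values up. From the lowest barrier to the highest the order is compound Q, compound P, compound R. The sulfinyl group, the fluorine, the thiocarbonyl and the methoxy groups all sit away from the moving bonds. The molecules differ in more than the groups next to the axis. I add a last note on where these values come from. The potential imitates ωB97M-V with def2-TZVPD.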